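Which bonds have to be made and broken in `CC[C@:8]12[N:6]=[N:7][C@H:3]([N:4]=[N:5]1)[C:2](C)=[CH:10]2>>CC[c:8]1[n:6][n:7][cH:3][c:2](C)[cH:10]1.[N:4]#[N:5]`, and what is each molecule on the two sides?

As drawn, from left to right, this step is a retro-Diels-Alder loss of dinitrogen from the bicyclic adduct of an azine and an alkyne.

C8-N5 and N4-C3 have to be broken, and no bond has to be made between atoms that stand apart in the adduct. The adduct, `CC[C@:8]12[CH:10]=[C:2](C)[C@H:3]([N:7]=[N:6]1)[N:4]=[N:5]2`, has C8 and C3 as its bridgehead atoms, joined by three bridges of two atoms each: N7-N6, N5-N4 and C10-C2, each drawn as a double bond. C8 carries an ethyl group and C3 a hydrogen; on the carbon bridge, C2 carries a methyl group and C10 a hydrogen. The bridge of N5 and N4 leaves as dinitrogen, `[N:4]#[N:5]`, in which N5-N4 rises to a triple bond. The atoms C8, N6, N7, C3, C2 and C10 make up the six-membered ring of the second product, the pyridazine `CC[c:8]1[cH:10][c:2](C)[cH:3][n:7][n:6]1`. In that ring C8-N6, C8-C10, C3-N7 and C3-C2, each drawn single in the adduct, gain double-bond character. N7-N6 and C10-C2 give up double-bond character. The adduct has stereocentres at C8 and C3, and the pyridazine has none. No atom carries a formal charge on either side.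

A single level serves throughout, B3LYP-D3(BJ)/def2-SVP in the gas phase, for geometries and harmonic frequencies too; a reaction energy here is the product side's energy less the reactant side's, taken between the separate, relaxed molecules of the two sides; the class is one in which one molecule becomes two. A correction of -2.4 kcal/mol leads from this step's reaction energy of -58.9 kcal/mol in electronic energy to -61.3 kcal/mol with zero-point energy. The correction is a change in zero-point energy, the energy that every vibration keeps even at absolute zero: one molecule ends as two, so some vibrations have turned into free motion, and the product side holds less zero-point energy. Leaving the class aside and counting all 8,900 computed steps in which one molecule becomes two, none larger than 27 non-hydrogen atoms, the median correction is -3.7 kcal/mol, four in five from -5.0 kcal/mol to -2.4 kcal/mol; for any such step of a class not counted here the rule by the count of molecules says: take 3.7 kcal/mol off its electronic reaction energy; margin 1.3 kcal/mol. -2.4 kcal/mol is the median correction of 54 counted steps of this one class; four in five of them lie from -2.5 kcal/mol to -2.2 kcal/mol; this step's own correction lies inside that range. The class's rule gives a further step's reaction energy with zero-point energy as its electronic reaction energy less 2.4 kcal/mol, and its margin is 0.2 kcal/mol, that range's farthest reach from its median, which covers at least four in five of the counted steps; what the margin covers is the correction's spread, not the error of a reaction energy. For this step the count of molecules alone leads to -62.6 kcal/mol, the calculation to -61.3 kcal/mol: a gap of 1.3 kcal/mol, inside the count's margin of 1.3 kcal/mol. With the class's median, -58.9 kcal/mol less 2.4 kcal/mol, the estimate for this step, -61.3 kcal/mol, meets the computed value to the tenth; the nearer estimate is the class's.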